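The forecaster thought first of a formyl group that wanders from oxygen to carbon within one molecule. The starting structure is `O=C[C:8]([O:7][CH:9]=O)=[CH2:3]` and the structure it becomes is `O=C[C:8](=[O:7])[CH2:3][CH:9]=O`. In the drawn structures C9 is the formyl carbon, O7 the oxygen that carries it, C8 the carbon bonded to O7, and C3 the methylene end of the double bond.

What has to happen can be read from the two drawings. C9-O7 breaks. C9-C3 forms. C8-O7 rises to a double bond, and C8-C3 drops to a single bond. The reacting atoms O7, C8, C3 and C9 close a ring of four atoms at the transition state.

How high should the climb be? The forecaster reasoned that a shift of this kind through so tight a ring would lack an easy orbital pattern. It thought that the carbonyl on the migrating carbon could let the breaking bond and the forming bond use different orbitals on C9, and that this would ease the passage somewhat. The forecaster argued that the enol oxygen would have to give up its conjugation with the formyl carbonyl. In the forecaster's view the aldehyde on C8 would draw electron density out of the alkene, so that C3 would be a poorer nucleophile. The barrier was therefore expected to lie above what pericyclic reactions usually ask.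

What should the saddle point look like? The forecaster pictured the bond from C9 to oxygen as stretched from its ester length but not yet gone. The new bond between the two carbons was expected to be partly made, at a distance suited to a compact ring. The forecaster judged that breaking and making would be balanced, so that the transition state should stand centrally between the two ends.

Now to the geometry of the calculation. The optimised saddle point has a single imaginary frequency of 697i cm-1, and the path runs in one stage. The forming bond comes out as C9-C3 at 2.05 Å at the transition state, on its way to C9-C3 at 1.51 Å at the product end of the path. The blind forecast of 2.05 Å for C9-C3 at the transition state is exactly the calculated value and counts as a hit.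

The breaking bond starts as C9-O7 at 1.37 Å at the reactant end of the path and is found as C9-O7 at 1.81 Å at the transition state. For this second distance, the forecast of 1.80 Å for C9-O7 is 0.01 Å shorter than the calculated value and counts as a hit.

How is the motion over the top shared out? In the calculation C9-C3 makes up 49% of the stretching of the two forming and breaking bonds in the imaginary mode, and C9-O7 makes up 51% of the stretching of the two forming and breaking bonds in the imaginary mode.

How far have the bonds come? A word on the measures: the bond orders are of Wiberg's kind, in the IAO basis and the charges are IAO charges, at B3LYP-D3(BJ)/def2-SVP. The saddle point shows C9-C3 with a bond order of 0.43 at the transition state and C9-O7 with a bond order of 0.46. The two bonds of the ring that only change their order appear as C8-O7 with a bond order of 1.42 and C8-C3 with a bond order of 1.33. Counted as progress, C9-C3 has made 43% of its change in bond order, while C9-O7 has made 56% of its change in bond order. Over the pair, the two forming and breaking bonds have made 49% of their change in bond order on average. As to where the saddle point stands, the blind forecast that the transition state would be central holds: this is a central transition state.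

The charges can be followed atom by atom. C9 goes from a charge of 0.41 e on C9 at the reactant end of the path to a charge of 0.33 e on C9 at the transition state. C3 goes from a charge of -0.29 e on C3 at the reactant end of the path to a charge of -0.42 e on C3 at the transition state.

The energies remain. By way of convention, what follows is electronic energy at ωB97M-V/def2-TZVP on geometries from B3LYP-D3(BJ)/def2-SVP in the gas phase wherever nothing else is named, with each barrier counted from the minimum at the reactant end of the path. Between the two ends of the path the computation yields a reaction energy in electronic energy between the minima at the two ends of the path at ωB97M-V/def2-TZVP//B3LYP-D3(BJ)/def2-SVP in the gas phase that comes to -1.2 kcal/mol. The climb to the four-membered saddle point comes out as a barrier of 47.8 kcal/mol in electronic energy above the minimum at the reactant end of the path at ωB97M-V/def2-TZVP//B3LYP-D3(BJ)/def2-SVP in the gas phase. The blind forecast of 39.0 kcal/mol for the barrier in electronic energy above the minimum at the reactant end of the path at ωB97M-V/def2-TZVP//B3LYP-D3(BJ)/def2-SVP in the gas phase lies 8.8 kcal/mol under the calculated value.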